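`C[C@@H:5](C1CC1)[CH2:1][O:3][CH:9]=[O:4]>>C[C:5](C1CC1)=[CH2:1].[O:3]=[CH:9][OH:4]`

`C[C@@H:5](c1ccc([N+](=O)[O-])cc1)[CH2:1][O:3][CH:9]=[O:4]>>C[C:5](c1ccc([N+](=O)[O-])cc1)=[CH2:1].[O:3]=[CH:9][OH:4]`

Read from left to right, both reactions drawn here are of one class: each is an ester pyrolysis (syn elimination of an acid from a carboxylic or carbonic ester).

The cyclopropyl member and the 4-nitrophenyl member share one reacting core: a formate ester in which the alkoxy oxygen O3 joins the formyl carbon C9, whose carbonyl oxygen is O4, to the methylene carbon C1. C1 is bonded to C5, a tertiary carbon that carries H5, a methyl group and one other substituent. H5-O4 forms, H5-C5 breaks and C1-O3 breaks. C5-C1 rises to a double bond, O3-C9 rises to a double bond and C9-O4 drops to a single bond. At the transition state the reacting atoms form a ring of six atoms: C1, O3, C9, O4, H5 and C5. The one group that is changed sits directly on C5, a reacting atom and the carbon from which H5 departs. In the cyclopropyl member this group is a ring of three carbon atoms, attached through one of them. In the 4-nitrophenyl member it is a benzene ring attached to C5 through one ring carbon, with a nitro group on the ring carbon opposite that attachment. Each reaction gives formic acid, in which C9 carries O3 as the carbonyl oxygen and O4 as the hydroxyl oxygen bearing H5. The other product of each is an alkene with a terminal methylene C1 doubly bonded to C5, and C5 still bears the methyl group and the group that defines the member.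

All barriers here come from one level, B3LYP-D3(BJ)/def2-SVP, in the gas phase; a gap is called only where it is larger than 1.0 kcal/mol; the two barriers have the same kind of zero: the reactant at its lowest located minimum; one set of geometries, from B3LYP-D3(BJ)/def2-SVP, serves both kinds of energy, and the harmonic frequencies come from there too; 298.15 K and 1 atm, ideal gas, are the conditions of the free energies.

For the cyclopropyl member the barrier in electronic energy is 49.6 kcal/mol, for the 4-nitrophenyl member it is 45.9 kcal/mol, a gap of 3.7 kcal/mol with the 4-nitrophenyl member as the lower.

In free energy, the cyclopropyl member has a barrier of 44.6 kcal/mol and the 4-nitrophenyl member one of 42.1 kcal/mol; between the two lies a gap of 2.5 kcal/mol, the 4-nitrophenyl member being the lower.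

The barriers move by -5.0 kcal/mol for the cyclopropyl member and by -3.8 kcal/mol for the 4-nitrophenyl member between electronic energy and free energy; the gap, the 4-nitrophenyl member's barrier less the cyclopropyl member's, goes from -3.7 kcal/mol to -2.5 kcal/mol: a move of 1.2 kcal/mol.

For the 195 pairs counted in this class, which 216 reactions make up, 4.7 kcal/mol is the median size of a barrier's move and 0.5 kcal/mol that of a gap's; eight of ten gaps move by 1.1 kcal/mol or less; the order that is called in electronic energy, in 136 pairs, stands in free energy in 125, is turned round in none and is too close to call in 11; the count takes in this pair too.

If a further pair of this class is in question, the estimate of the gap in free energy is the gap in electronic energy, to within 1.1 kcal/mol in eight cases of ten; a barrier by itself moves by 4.7 kcal/mol in the median, at least twice as far as a gap (0.5 kcal/mol); none of these numbers says how accurate the harmonic treatment is.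

With 1.2 kcal/mol, the move of this pair's gap lies beyond the allowance of 1.1 kcal/mol; the 4-nitrophenyl member has the lower barrier in electronic energy and in free energy alike: the order holds.

How often such an estimate holds was counted on some computed cases of the class; for further cases it may hold less often.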